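Look at what hangs on the reacting atoms in `C[C:7](=[CH2:4])[O:2][CH2:1][C:6]#[C:5]c1ccc(Cl)cc1>>C[C:7]([CH2:4][C:5](c1ccc(Cl)cc1)=[C:6]=[CH2:1])=[O:2]`. On the left, C7 carries a methyl group and the oxygen O2, and its double bond runs out to the methylene end C4. O2 links through the methylene C1 to the alkyne C6-C5, and C5 carries the para-chlorophenyl ring. On the right, C4 sits on C5, and the methyl group and C4 now flank a ketone at C7. Reading across, the new bond C4-C5 forms and O2-C1 breaks. C7-O2 rises to a double bond and C4-C7 drops to a single bond. C1-C6 rises to a double bond, and the triple bond C6-C5 becomes a double bond, which leaves an allene ending in the methylene C1. At the transition state the reacting atoms form a ring of six atoms.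

The step drawn here, read from left to right, is a propargyl Claisen-type [3,3]-sigmatropic rearrangement to an allene.

How high is the barrier to this step, and from what point is it counted? How far does the figure move when the method changes on the same structures, or when a solvent surrounds the molecule? Where does the step end up?

One and the same saddle point can be quoted as several numbers, all correct. Energies are given in electronic energy at ωB97M-V/def2-TZVP//B3LYP-D3(BJ)/def2-SVP in the gas phase and a barrier is counted from the reactant at its lowest located minimum, unless something else is named. The step faces a barrier that comes to 33.3 kcal/mol above the reactant at its lowest located minimum, in electronic energy at ωB97M-V/def2-TZVP//B3LYP-D3(BJ)/def2-SVP in the gas phase.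

The start of the count comes next. The reactant end of the path is a starting point of its own. The same saddle point has a barrier that comes to 30.1 kcal/mol above the minimum at the reactant end of the path, in electronic energy at ωB97M-V/def2-TZVP//B3LYP-D3(BJ)/def2-SVP in the gas phase.

Now leave the structures alone and change the method. In the calculation, one set of structures, the saddle point and the minima on both sides as optimised at B3LYP-D3(BJ)/def2-SVP, gives a barrier in electronic energy above the reactant at its lowest located minimum in the gas phase of 28.5 kcal/mol at B3LYP-D3(BJ)/def2-SVP, 25.7 kcal/mol at B3LYP-D3(BJ)/6-31G(d), 33.7 kcal/mol at M06-2X/6-31G(d), 33.9 kcal/mol at ωB97X-D/def2-TZVP and 33.3 kcal/mol at ωB97M-V/def2-TZVP. Read as shifts from the method that made the geometries, going from B3LYP-D3(BJ)/def2-SVP to B3LYP-D3(BJ)/6-31G(d)//B3LYP-D3(BJ)/def2-SVP, in electronic energy in the gas phase, lowers the barrier, counted from the reactant at its lowest located minimum, by 2.8 kcal/mol. On the other side, going from B3LYP-D3(BJ)/def2-SVP to M06-2X/6-31G(d)//B3LYP-D3(BJ)/def2-SVP, in electronic energy in the gas phase, raises the barrier, counted from the reactant at its lowest located minimum, by 5.2 kcal/mol, and going from B3LYP-D3(BJ)/def2-SVP to ωB97X-D/def2-TZVP//B3LYP-D3(BJ)/def2-SVP, in electronic energy in the gas phase, raises the barrier, counted from the reactant at its lowest located minimum, by 5.4 kcal/mol.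

Does a solvent around the molecule move the figure? Two solvents were tried, each with two continuum treatments. In the first solvent, the barrier, counted from the reactant at its lowest located minimum, moves by 0.4 kcal/mol on the way from the gas phase into a conductor-like polarizable continuum model of acetonitrile, at B3LYP-D3(BJ)/def2-SVP, in electronic energy: the two values count as about the same, and the barrier, counted from the reactant at its lowest located minimum, moves by 0.0 kcal/mol on the way from the gas phase into the SMD (solvation model based on density) continuum model of acetonitrile, at B3LYP-D3(BJ)/def2-SVP, in electronic energy: the two values count as about the same. In the second solvent, the barrier, counted from the reactant at its lowest located minimum, moves by 0.2 kcal/mol on the way from the gas phase into a conductor-like polarizable continuum model of toluene, at B3LYP-D3(BJ)/def2-SVP, in electronic energy: the two values count as about the same, and the barrier, counted from the reactant at its lowest located minimum, moves by 0.1 kcal/mol on the way from the gas phase into the SMD (solvation model based on density) continuum model of toluene, at B3LYP-D3(BJ)/def2-SVP, in electronic energy: the two values count as about the same.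

That leaves the far end of the path, the allene with its ketone. The step has a reaction energy that comes to -24.9 kcal/mol between the minima at the two ends of the path, in electronic energy at B3LYP-D3(BJ)/def2-SVP in the gas phase. The step shows a reaction energy that comes to -24.1 kcal/mol between the minima at the two ends of the path, in electronic energy at ωB97M-V/def2-TZVP//B3LYP-D3(BJ)/def2-SVP in the gas phase.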